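I begin with the ring of the reacting atoms at the saddle point, and I read it off the reaction as drawn: `F/[CH:7]=[CH:3]/[CH:2]=[CH2:1].CCC[CH:9]=[O:6]>>CCC[C@@H:9]1[C@@H:7](F)[CH:3]=[CH:2][CH2:1][O:6]1`. Six atoms stand in that ring: C1, C2, C3, C7, C9 and O6. C7-C9 is a new bond. C1-O6 is a new bond. C3-C2 rises to a double bond. C7-C3 drops to a single bond. C2-C1 drops to a single bond. C9-O6 drops to a single bond. The fluorine stays on C7, and the propyl chain stays on C9. As drawn, from left to right, this step is a hetero-Diels-Alder reaction of a diene with a heterodienophile. The transition state is exo, with propyl as the reference group.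

I fix the geometries now. The saddle point and the minima on both sides were optimised at B3LYP-D3(BJ)/def2-SVP. Every other level is a single point on those geometries. What does each of those levels do to the barrier? How high is the barrier at each one? The setting, unless another is named: electronic energy, B3LYP-D3(BJ)/def2-SVP, the gas phase, with a barrier measured from the separated molecules.

I take the shifts one at a time, and I start by keeping the functional and changing the basis set. In electronic energy in the gas phase, the change from B3LYP-D3(BJ)/def2-SVP to B3LYP-D3(BJ)/6-31G(d)//B3LYP-D3(BJ)/def2-SVP moves the barrier, counted from the separated molecules, by 1.0 kcal/mol: the two values count as about the same. Now I change the functional and keep that basis set. In electronic energy in the gas phase, the change from B3LYP-D3(BJ)/def2-SVP to M06-2X/6-31G(d)//B3LYP-D3(BJ)/def2-SVP raises the barrier, counted from the separated molecules, by 1.7 kcal/mol. I stay with this functional and change the basis set once again. In electronic energy in the gas phase, the change from B3LYP-D3(BJ)/def2-SVP to M06-2X/6-311+G(d,p)//B3LYP-D3(BJ)/def2-SVP raises the barrier, counted from the separated molecules, by 4.4 kcal/mol. A third functional comes next. In electronic energy in the gas phase, the change from B3LYP-D3(BJ)/def2-SVP to PBE0-D3(BJ)/def2-TZVP//B3LYP-D3(BJ)/def2-SVP raises the barrier, counted from the separated molecules, by 1.4 kcal/mol. The fourth functional ends the round. In electronic energy in the gas phase, the change from B3LYP-D3(BJ)/def2-SVP to ωB97X-D/6-311+G(d,p)//B3LYP-D3(BJ)/def2-SVP raises the barrier, counted from the separated molecules, by 6.2 kcal/mol.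

Now I turn to the barriers themselves. I anchor the list with a barrier that comes to 23.0 kcal/mol above the separated molecules, in electronic energy at B3LYP-D3(BJ)/def2-SVP in the gas phase. The same order of levels begins with a barrier that comes to 22.0 kcal/mol above the separated molecules, in electronic energy at B3LYP-D3(BJ)/6-31G(d)//B3LYP-D3(BJ)/def2-SVP in the gas phase. I write down a barrier that comes to 24.7 kcal/mol above the separated molecules, in electronic energy at M06-2X/6-31G(d)//B3LYP-D3(BJ)/def2-SVP in the gas phase. Beside it goes a barrier that comes to 27.4 kcal/mol above the separated molecules, in electronic energy at M06-2X/6-311+G(d,p)//B3LYP-D3(BJ)/def2-SVP in the gas phase. The third functional brings a barrier that comes to 24.4 kcal/mol above the separated molecules, in electronic energy at PBE0-D3(BJ)/def2-TZVP//B3LYP-D3(BJ)/def2-SVP in the gas phase. The fourth brings a barrier that comes to 29.2 kcal/mol above the separated molecules, in electronic energy at ωB97X-D/6-311+G(d,p)//B3LYP-D3(BJ)/def2-SVP in the gas phase.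

One question remains: what separates the two ends of the step at each level? I start again from the geometry's own level, where the calculation has a -25.3 kcal/mol reaction energy between the separate, relaxed molecules of the two sides, in electronic energy at B3LYP-D3(BJ)/def2-SVP in the gas phase. The next entry is a -25.6 kcal/mol reaction energy between the separate, relaxed molecules of the two sides, in electronic energy at B3LYP-D3(BJ)/6-31G(d)//B3LYP-D3(BJ)/def2-SVP in the gas phase. I note a -32.0 kcal/mol reaction energy between the separate, relaxed molecules of the two sides, in electronic energy at M06-2X/6-31G(d)//B3LYP-D3(BJ)/def2-SVP in the gas phase. Beside it stands a -27.8 kcal/mol reaction energy between the separate, relaxed molecules of the two sides, in electronic energy at M06-2X/6-311+G(d,p)//B3LYP-D3(BJ)/def2-SVP in the gas phase. The third functional brings a -28.0 kcal/mol reaction energy between the separate, relaxed molecules of the two sides, in electronic energy at PBE0-D3(BJ)/def2-TZVP//B3LYP-D3(BJ)/def2-SVP in the gas phase. My list ends with a -25.6 kcal/mol reaction energy between the separate, relaxed molecules of the two sides, in electronic energy at ωB97X-D/6-311+G(d,p)//B3LYP-D3(BJ)/def2-SVP in the gas phase.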